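Notes to self on `COC(=O)[CH:4]=[N+:5]=[N-:2].C[C:3]#[C:6]Br>>COC(=O)[C@@H:4]1[N:5]=[N:2][C:6](Br)=[C:3]1C`. Reading the drawing: in `COC(=O)[CH:4]=[N+:5]=[N-:2]` the carbon C4 carries a hydrogen and the methyl ester group, and is double-bonded to N5, which holds the formal positive charge; the terminal N2 holds the negative one. In `C[C:3]#[C:6]Br` the triple bond runs between C3, which bears the methyl group, and C6, which bears the bromine.

The product `COC(=O)[C@@H:4]1[N:5]=[N:2][C:6](Br)=[C:3]1C` is a five-membered ring. C4-C3 forms and N2-C6 forms. C4-N5 drops to a single bond, and C3-C6 goes from triple to double as drawn. So the ester-bearing carbon ends up next to the methyl-bearing carbon, and the bromine-bearing carbon is attached to nitrogen. At the saddle point the reacting atoms form a ring of five atoms, and the ester carbonyl group is s-trans to the reacting C4-N5 double bond.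

All structures, meaning the saddle point and the minima on both sides, were optimised at B3LYP-D3(BJ)/def2-SVP; every other level is a single point on those structures.

Questions I want answered: how high is the barrier at the level of the optimisation? What do the other two levels give for the same saddle point? And what does each give for the reaction energy?

Convention before any energy: barriers are counted from the separated molecules; unless something else is named they are given in electronic energy, in the gas phase, at B3LYP-D3(BJ)/def2-SVP.

Barriers, going by basis set and then by functional: with the saddle point and the minima on both sides kept as optimised at B3LYP-D3(BJ)/def2-SVP, the barrier in electronic energy above the separated molecules in the gas phase comes to 16.6 kcal/mol at B3LYP-D3(BJ)/def2-SVP, 19.2 kcal/mol at B3LYP-D3(BJ)/def2-TZVP and 20.5 kcal/mol at ωB97X-D/def2-SVP.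

Reaction energies next, same order of levels. For the closure of the ring the calculation finds a reaction energy in electronic energy between the separate, relaxed molecules of the two sides at B3LYP-D3(BJ)/def2-SVP in the gas phase that comes to -48.8 kcal/mol. The second level yields a reaction energy in electronic energy between the separate, relaxed molecules of the two sides at B3LYP-D3(BJ)/def2-TZVP//B3LYP-D3(BJ)/def2-SVP in the gas phase that comes to -44.2 kcal/mol. The third entry is a reaction energy in electronic energy between the separate, relaxed molecules of the two sides at ωB97X-D/def2-SVP//B3LYP-D3(BJ)/def2-SVP in the gas phase that comes to -53.9 kcal/mol.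

Now the shifts of the barrier against the level of the optimisation. Set against B3LYP-D3(BJ)/def2-SVP, B3LYP-D3(BJ)/def2-TZVP//B3LYP-D3(BJ)/def2-SVP raises the barrier, counted from the separated molecules, by 2.5 kcal/mol, both in electronic energy in the gas phase. Set against B3LYP-D3(BJ)/def2-SVP, ωB97X-D/def2-SVP//B3LYP-D3(BJ)/def2-SVP raises the barrier, counted from the separated molecules, by 3.9 kcal/mol, both in electronic energy in the gas phase.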